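What could the forecaster see, and what not? It had the two structures, the bonds that change, the method and the medium. It had no energy, no length and no charge from the calculation. I put myself in the same seat and look at the drawing.

The reactant is `[H]/N=C(\N)[NH:7][O:3][CH:5](C)C`. The isopropyl carbon C5 hangs on O3, and O3 is bonded to N7. The product is `[H]/N=C(\N)[N@@H+:7]([O-:3])[CH:5](C)C`. There C5 sits on N7, N7 carries a formal positive charge and O3 a formal negative one. I read off the changes. C5-O3 breaks. C5-N7 forms. The bond between N7 and O3 is drawn on both sides. The migrating carbon moves from one atom to its neighbour.

Now the forecast. The forecaster reasoned that a neutral molecule becoming a charge-separated one would find no stabilisation from any surroundings. It expected the product to lie above the reactant, and it expected the barrier to exceed that gap. The forecaster pictured C5 bridging N7 and O3 in a tight triangle, and it judged such a shift to be costly. The forecaster thought that the two methyl groups on C5 would ease a partial positive charge on that carbon. It mistakenly reasoned that the group on N7 would feed N7 and spread the positive charge that should develop there; in fact that amidine group draws electrons from N7 and cannot delocalise the charge of a saturated ammonium nitrogen. The forecaster argued that the energetics would push the transition state toward the product side. It expected the bond to oxygen to be stretched, and it expected the bond to nitrogen to be somewhat closer to its final length.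

I go through the computed result item by item, geometry at the start. At the saddle point the optimised structure has a C5-N7 distance of 1.94 Å at the transition state. The forecast of 1.95 Å for C5-N7 was 0.01 Å too long, which counts as a hit. I move to the other leg of the triangle, where I find a C5-O3 distance of 2.03 Å. On that bond, the forecast of 2.05 Å for C5-O3 was 0.02 Å too long, which counts as a hit.

Next question: how high is the saddle point? A convention is needed for that: barriers are counted from the minimum at the reactant end of the path; unless something else is named they are given in electronic energy, in the gas phase, at B3LYP-D3(BJ)/def2-SVP. The calculation gives a barrier in electronic energy above the minimum at the reactant end of the path at B3LYP-D3(BJ)/def2-SVP in the gas phase that comes to 69.1 kcal/mol. The blind forecast of 52.0 kcal/mol for the barrier in electronic energy above the minimum at the reactant end of the path at B3LYP-D3(BJ)/def2-SVP in the gas phase was 17.1 kcal/mol too low.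

What remains is where the saddle point lies along the change. A note on definitions: charges are IAO charges and bond orders are Wiberg bond orders in the IAO basis. For the forming bond, C5-N7 stands at 43% of its change in bond order at the transition state. For the breaking bond, C5-O3 stands at 73% of its change in bond order. I also note that on average the two forming and breaking bonds stand at 58% of their change in bond order. As to the position, the blind forecast that the transition state would be late does not hold: the transition state is central.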